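`CC(=O)[CH:5]=[N+:6]=[N-:8].FC(F)[C:2]#[CH:3]>>CC(=O)[C@H:5]1[N:6]=[N:8][C:2](C(F)F)=[CH:3]1`

`C[Si](C)(C)[CH:5]=[N+:6]=[N-:8].FC(F)[C:2]#[CH:3]>>C[Si](C)(C)[C@@H:5]1[N:6]=[N:8][C:2](C(F)F)=[CH:3]1`

The pair shown is made of two reactions of a single class: from left to right as drawn, a 1,3-dipolar cycloaddition of a diazo compound to an alkyne each time.

Common to both reactions is the alkyne on the left-hand side, with a difluoromethyl group on C2 and a hydrogen on C3, and the diazo unit of its partner, made up of C5, N6 and N8. The right-hand side of each reaction is a single molecule holding a ring of five atoms: C5, N6, N8, C2 and C3, in that order round the ring. Two bonds stand there that the left-hand side has not: C5-C3 forms, and N8-C2 forms. No bond is gone altogether. C5-N6 drops to a single bond, and the triple bond C3-C2 drops to a double bond. The formal charges on N6 and N8 are gone as well. The one group changed is the group on C5: the acetyl member has an acetyl group there, joined through its carbonyl carbon, and the trimethylsilyl member has a trimethylsilyl group, joined through silicon. C5 is itself an atom whose bonds change, so in each member the group stands on such an atom on both sides: on the diazo carbon at the left, and on the ring carbon between N6 and C3 at the right.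

Right-hand side less left-hand side, taken between the separate, relaxed molecules of the two sides: that is either member's reaction energy; the structures of reactants and products were optimised once, at B3LYP-D3(BJ)/def2-SVP, and both levels use them; only the level changes; the reaction energies stay electronic and in the gas phase; lower means further towards the negative; at 1.0 kcal/mol or less apart, two reaction energies are too close to call.

Taken at B3LYP/def2-SVP, the reaction energy is -44.4 kcal/mol in the acetyl member's case and -53.8 kcal/mol in the trimethylsilyl member's; the two differ by 9.4 kcal/mol, with the trimethylsilyl member the lower.

The acetyl member's reaction energy at B3LYP-D3(BJ)/def2-SVP amounts to -49.7 kcal/mol, the trimethylsilyl member's to -61.7 kcal/mol, so that the trimethylsilyl member lies 12.0 kcal/mol lower.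

The trimethylsilyl member's reaction energy less the acetyl member's equals the energy of an exchange on paper, in which the trimethylsilyl member's reaction runs forwards and the acetyl member's backwards.

Putting B3LYP-D3(BJ)/def2-SVP in place of B3LYP/def2-SVP shifts the acetyl member's reaction energy by -5.3 kcal/mol and the trimethylsilyl member's by -7.9 kcal/mol; that takes the difference from -9.4 kcal/mol to -12.0 kcal/mol: a change of 2.6 kcal/mol.

For this class the count runs over 329 pairs, which draw on 315 reactions: this change of level shifts a reaction energy by 6.8 kcal/mol and the difference within a pair by 0.7 kcal/mol, median sizes; in eight pairs out of ten the difference changes by at most 1.7 kcal/mol; of 241 pairs with a lower member at B3LYP/def2-SVP, that member is still the lower at B3LYP-D3(BJ)/def2-SVP in 218, the other one in 5, and the call is too close in 18; this pair is part of that count.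

If the pair is a new one of this class, the difference at B3LYP-D3(BJ)/def2-SVP can be put equal to the one at B3LYP/def2-SVP, a rule that is off by 1.7 kcal/mol or less eight times out of ten; the ranking is kept in 218 of 241 ranked pairs; for a single reaction energy the median shift is 6.8 kcal/mol, two times the difference's 0.7 kcal/mol or more; the accuracy of either level is not what these counts test.

The rule, applied to this pair, misses by 2.6 kcal/mol, outside the 1.7 kcal/mol allowed; and the trimethylsilyl member keeps the lower reaction energy from B3LYP/def2-SVP to B3LYP-D3(BJ)/def2-SVP.

How often such an estimate holds was counted on some computed cases of the class; for further cases it may hold less often.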